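A: Read the two reactants as drawn, `C=[CH:7]/[N:8]=[C:3](/C)[NH:4]O` and `C=[CH:7]/[N:8]=[C:3](/N)[NH:4]O`. C3 carries the hydroxylamino nitrogen N4, is doubly bonded to N8, and holds the one group that varies: methyl or amino. N8 is bonded to the vinyl carbon C7.

B: And the products?

A: `C[C:3]#[N:8]` or `[N:8]#[C:3]N`, each beside `C=[CH:7][NH:4]O`. N4-C7 forms. C7-N8 breaks, and N4-C3 breaks. The reacting atoms make a ring of four atoms at the transition state.

B: The varied group then sits on an atom that gives up a bond. What would one say from the structures alone?

A: The forecaster reasoned that C3 would be short of electron density once the lone pair of N4 withdrew its support. It thought the methyl group could offer little help there. The forecaster argued that the lone pair of the amino group would feed the growing carbon-nitrogen multiple bond and would also help the product nitrile. It reasoned that the amino reactant should be the more delocalised one, and it judged that this cost would be outweighed. The forecaster expected the amino member to have the lower barrier, with a gap of modest size.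

B: Conventions before any energy, please.

A: For everything below, barriers are counted from the reactant as the data set optimised it on its own; unless something else is named they are given in electronic energy, in the gas phase, at B3LYP-D3/TZVP. The energies are the RGD1 data set's own, at B3LYP-D3/TZVP; the set assigned each saddle point to its reaction with a trained classifier and reports no path followed from any of them at a DFT level; bond orders and charges are ours, at B3LYP-D3(BJ)/def2-SVP on the data set's geometries.

B: Which member, then?

A: On the ranking of the two: the blind forecast that the amino member would have the lower barrier does not hold: the barrier in electronic energy at B3LYP-D3/TZVP in the gas phase (above the reactant as the data set optimised it on its own) for the amino member, 81.0 kcal/mol, is higher than that for the methyl member, 75.4 kcal/mol.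

B: And the size of the gap?

A: The blind forecast of 3.0 kcal/mol for the gap by which the amino member would lie below the other, both barriers taken in electronic energy at B3LYP-D3/TZVP in the gas phase (above the reactant as the data set optimised it on its own), came out 8.6 kcal/mol too large. Said from one member to the other, the barrier in electronic energy at B3LYP-D3/TZVP in the gas phase (above the reactant as the data set optimised it on its own) of the amino member lies 5.6 kcal/mol above that of the methyl member.

B: Now the saddle points. The group is on C3. I would ask about N4-C3 and its neighbours in the ring.

A: One note on the measure: the bond orders are of Wiberg's kind, in the IAO basis, at B3LYP-D3(BJ)/def2-SVP on the data set's geometries. In the methyl case, at the transition state of the methyl member, N4-C3 is less advanced than C7-N8, and N4-C7 is further along than N4-C3 at the transition state of the methyl member.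

B: The amino case?

A: There C7-N8 is further along than N4-C3 at the transition state of the amino member, and N4-C7 is further along than N4-C3 at the transition state of the amino member.

B: What of the two bonds at C7, set against each other?

A: For methyl, at the transition state of the methyl member, N4-C7 and C7-N8 are about equally far along; for amino, N4-C7 and C7-N8 are about equally far along at the transition state of the amino member.

B: Lengths?

A: In the optimised geometries, C7-N8 at the transition state of the methyl member, 1.89 Å, is longer than N4-C3, 1.51 Å, and C7-N8 at the transition state of the amino member, 1.90 Å, is longer than N4-C3, 1.50 Å.

B: Put the members side by side.

A: Across the pair, the two members are about the same in the N4-C7 distance, the C7-N8 distance, the N4-C3 distance, the mean share of their change in bond order that the three forming and breaking bonds have made and the synchronicity, all at the transition state. As to position, the transition state is central in both members.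

B: Where do the two differ besides the barrier?

A: On the product side: the reaction energy in electronic energy at B3LYP-D3/TZVP in the gas phase (between the molecules of the two sides, each as the data set optimised it on its own) for the methyl member, 6.8 kcal/mol, is lower than that for the amino member, 19.4 kcal/mol.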